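`CC(=O)Oc1cccc([C:6]#[N+:4][S-:3])c1.C[CH:1]=[CH2:2]`

Which groups sit on the reacting atoms? One partner holds a chain of three atoms: C6, N4 and S3. C6 carries a phenyl ring, and that ring bears an acetate ester group, joined through its oxygen, meta to C6. C6 is drawn with a triple bond to N4. N4 carries a formal positive charge, and S3, at the end of the chain, carries a formal negative charge. The other partner is propene: C1 carries the methyl group and one hydrogen, C2 is the methylene end, and C1-C2 is the double bond.

What does the step make of these two? The reaction as drawn is `CC(=O)Oc1cccc([C:6]#[N+:4][S-:3])c1.C[CH:1]=[CH2:2]>>CC(=O)Oc1cccc([C:6]2=[N:4][S:3][CH2:2][C@@H:1]2C)c1`.

Where do the new bonds go? C6 binds C1, the carbon with the methyl group, and S3 binds C2, the methylene end. Two bonds form in the same step: C6-C1 and S3-C2. The product as drawn holds a five-membered ring of one nitrogen, one sulfur and three carbons.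

What is left of the old bonds? Walking round the ring gives C6, N4, S3, C2, C1 and back to C6. C6-N4 is drawn double in the product, and C1-C2 drops to a single bond. The formal charges on N4 and S3 are absent from the product as drawn. C1 and C2 each keep their hydrogens, and C1 is drawn as a stereocentre with one configuration, its methyl group next to C6. The ester group and the phenyl ring are drawn alike on both sides.

How high is the saddle point that joins these structures?

Energies are electronic, at B3LYP-D3(BJ)/def2-SVP; the barrier is counted from the complex of the two partners; each number in a solvent rests on single points at the gas-phase geometries and is set against the gas phase; 0.5 kcal/mol or less counts as about the same.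

The calculation gives this step a barrier of 14.1 kcal/mol in the gas phase.

For acetonitrile, the conductor-like model raises the barrier by 0.9 kcal/mol; SMD raises it by 0.9 kcal/mol.

For toluene, the conductor-like model raises the barrier by 0.4 kcal/mol; SMD raises it by 0.6 kcal/mol: the first counts as about the same as in the gas phase.

In the conductor-like model the barrier comes out about the same in acetonitrile and in toluene: 0.5 kcal/mol apart.

And the charges on the atoms that react?

The charges are IAO charges.

The labelled atoms are C6, N4 and S3 of the chain and C1 and C2 of propene: C6-C1 and S3-C2 form at them, C6-N4 is drawn triple on the left and double on the right, and C1-C2 drops to a single bond.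

Signs aside, the labelled atoms bear about as much charge at the transition state as at the reactant end of the path.

Take 100 steps computed alike whose labelled atoms bear about as much charge, signs aside, at the transition state: acetonitrile in the conductor-like model lowers the barrier in 46 of them, leaves it about the same in 36 and raises it in 18; this step is among the 18 with the higher barrier; in SMD acetonitrile raises this step's barrier.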